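In `C[C:2]1=[N+:9]([O-:8])CCC1.C/[CH:4]=[CH:3]\OC(F)(F)F>>C[C@@:2]12CCC[N:9]1[O:8][C@@H:4](C)[C@H:3]2OC(F)(F)F`, the groups on and next to the reacting atoms can be read directly from the drawing. In `C[C:2]1=[N+:9]([O-:8])CCC1`, C2 carries a methyl group and is doubly bonded to N9, and both atoms belong to the same five-membered ring. N9 also bears O8, with a formal positive charge on N9 and a formal negative charge on O8. In the alkene `C/[CH:4]=[CH:3]\OC(F)(F)F`, C4 carries a methyl group and C3 carries an oxygen bearing a trifluoromethyl group; each of these two carbons also has one hydrogen.

The step drawn here, read from left to right, is a 1,3-dipolar cycloaddition of a nitrone to an alkene.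

Two bonds form: C2-C3 joins the two carbon partners, and O8-C4 joins the oxygen to the methyl-bearing alkene carbon. C2-N9 drops to a single bond, and C3-C4 drops to a single bond. In the product, C2 is attached to its methyl group, a ring methylene, N9 and C3.

The saddle point between the two sides has the exo shape. It and the minima on both sides were optimised at B3LYP-D3(BJ)/def2-SVP in the gas phase, and each other level is a single point on those geometries. How high is the barrier at the geometry's own level? What does each single point give? By how much does each differ from the geometry's own level?

Unless the sentence names something else, read every energy as electronic energy at B3LYP-D3(BJ)/def2-SVP in the gas phase and every barrier as measured from the separated molecules.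

The optimised saddle point lies at a barrier of 10.7 kcal/mol in electronic energy above the separated molecules at B3LYP-D3(BJ)/def2-SVP in the gas phase. The first single point gives a barrier of 14.1 kcal/mol in electronic energy above the separated molecules at M06-2X/6-311+G(d,p)//B3LYP-D3(BJ)/def2-SVP in the gas phase. The second gives a barrier of 12.6 kcal/mol in electronic energy above the separated molecules at ωB97X-D/def2-SVP//B3LYP-D3(BJ)/def2-SVP in the gas phase.

Now the two ends of the step. The geometry's own level gives a reaction energy that comes to -25.1 kcal/mol in electronic energy between the separate, relaxed molecules of the two sides at B3LYP-D3(BJ)/def2-SVP in the gas phase. The first single point yields a reaction energy that comes to -31.1 kcal/mol in electronic energy between the separate, relaxed molecules of the two sides at M06-2X/6-311+G(d,p)//B3LYP-D3(BJ)/def2-SVP in the gas phase. The second yields a reaction energy that comes to -32.1 kcal/mol in electronic energy between the separate, relaxed molecules of the two sides at ωB97X-D/def2-SVP//B3LYP-D3(BJ)/def2-SVP in the gas phase.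

That leaves the barrier shifts, taken in the same order. For the first single point, from B3LYP-D3(BJ)/def2-SVP to M06-2X/6-311+G(d,p)//B3LYP-D3(BJ)/def2-SVP the barrier, counted from the separated molecules, rises by 3.4 kcal/mol; both barriers are in electronic energy in the gas phase. For the second, from B3LYP-D3(BJ)/def2-SVP to ωB97X-D/def2-SVP//B3LYP-D3(BJ)/def2-SVP the barrier, counted from the separated molecules, rises by 1.9 kcal/mol; both barriers are in electronic energy in the gas phase.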